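The reactant `CC(C)(C)[C:4]([O:1][CH2:8][C:5]#[CH:2])=[CH2:3]` is an open chain in which the oxygen O1 links two carbon fragments. On one side O1 is bonded to C4, a carbon that carries a tert-butyl group, has no hydrogen, and is double-bonded to C3, a methylene end with two hydrogens. On the other side O1 is bonded to C8, a methylene carbon with two hydrogens. C8 in turn is bonded to C5, the internal carbon of a carbon-carbon triple bond, and the terminal carbon of that triple bond, C2, carries one hydrogen. The reacting chain therefore runs C3, C4, O1, C8, C5, C2, and the tert-butyl group on C4 is its one substituent other than hydrogen, standing next to both O1 and C3. The product `CC(C)(C)[C:4](=[O:1])[CH2:3][CH:2]=[C:5]=[CH2:8]` is a ketone, again an open chain. C4 still carries the tert-butyl group and is now double-bonded to O1. C3 is a methylene carbon between C4 and C2. C2, C5 and C8 make up an allene unit: C2 carries one hydrogen, C5 is the central carbon with no hydrogen, and C8 is a methylene end.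

The step drawn here, read from left to right, is a propargyl Claisen-type [3,3]-sigmatropic rearrangement to an allene.

Comparing the two structures atom by atom, one bond forms and one breaks. C3-C2 forms, joining the methylene end of the reactant's carbon-carbon double bond to the terminal alkyne carbon. O1-C8 breaks, parting the oxygen from the methylene carbon next to the triple bond. The four bonds between these two sites change order. C4-O1 rises to a double bond, and C3-C4 drops to a single bond. C8-C5 rises to a double bond, and C5-C2 drops from a triple to a double bond. No hydrogen changes its atom: C3 and C8 keep two each, and C2 keeps one. The bond from C4 to the tert-butyl group is the same on both sides of the arrow. At the saddle point the six reacting atoms form a ring of six atoms.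

A bond's progress is the share made of its change in Wiberg bond order from end to end of the path; the energies, electronic, in the gas phase, at B3LYP-D3(BJ)/def2-SVP, count from the minimum at the reactant end of the path.

The barrier comes to 26.6 kcal/mol, the reaction energy to -25.0 kcal/mol.

At the saddle point C3-C2 measures 2.08 Å (bond order 0.41) and O1-C8 measures 1.68 Å (bond order 0.62).

The 120 steps of its class, computed alike, have a median of 38% for how far the two forming and breaking bonds have come at the saddle point, and eight of ten lie between 32% and 41%; here it is 37% on the mean: this step lies inside that span.

These steps split at their median reaction energy, -24.9 kcal/mol: the more downhill half has its saddle points at a median of 37%, the other half at 40%: in this class the bonds have come less far at the saddle points of the more downhill steps; this step is of the more downhill half.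

Three classes, computed alike and ordered by their median reaction energies, each with that median and, behind it, the median of how far the bonds have come at its saddle points: a 1,3-dipolar cycloaddition of a nitrile sulfide to an alkyne, 205 steps: -75.4 kcal/mol, 18%; this step's class, 120 steps: -24.9 kcal/mol, 38%; a 1,5-shift of an acyl group between the two oxygens of an enol ester of a 1,3-dicarbonyl compound, 73 steps: +0.3 kcal/mol, 50%.

On a next step of this step's class allow for 6 points to either side of the class's median: eight of ten or more of its steps lie within that; less far the more downhill that next step is.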